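`C/[C:8](O)=[CH:5]/[C:1](O)=[C:7](\C)N`

How far is the barrier of this ring closure corrected between two ways of counting it, and what margin do I keep on a further step of its kind?

Start with the ring of atoms in which the bonds change: at the saddle point the reacting atoms C8, C5, C1 and C7 form a ring of four, and the reaction as drawn is `C/[C:8](O)=[CH:5]/[C:1](O)=[C:7](\C)N>>C[C:8]1(O)[CH:5]=[C:1](O)[C:7]1(C)N`. What changes in this step is this: a carbon-carbon bond forms, a carbon-carbon single bond becomes a double bond and two carbon-carbon double bonds become single bonds; the class of this step holds steps that start from one molecule, taken from a public data set and computed anew, that share one pattern of such changes with it. For the class it counts which bonds change and which of them share an atom, nothing else in the molecule; no member has more than 10 non-hydrogen atoms.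

The reactant is a single open-chain diene. Its two double bonds are C8-C5 and C1-C7, and the single bond C1-C5 links them. C8 carries a methyl group and a hydroxyl group, C5 carries one hydrogen, C1 carries a hydroxyl group, and C7 carries a methyl group and an amino group. C8 and C7, the two ends of the diene, share no bond in the reactant. C8-C7 forms as the new bond between them. C8-C5 drops to a single bond, C1-C7 drops to a single bond, and C1-C5 rises to a double bond. The product is a four-membered carbon ring with its one double bond between C1 and C5, and C8 and C7 now each bear two ring bonds and their two groups.

In this class one molecule passes through the saddle point; level, geometries and harmonic frequencies: B3LYP-D3(BJ)/def2-SVP, gas phase; both barriers count from the minimum at the reactant end of the path. The energy that vibrations keep at absolute zero, the zero-point energy, differs between starting point and saddle point: that difference is added to the electronic barrier. This step's barrier is 47.5 kcal/mol in electronic energy and 45.8 kcal/mol with zero-point energy: a correction of -1.7 kcal/mol. 344 of this class's steps give a median correction of -1.3 kcal/mol; their middle four fifths span -1.8 kcal/mol to -0.8 kcal/mol; the step told here lies inside that range. To estimate a further step of this class, take 1.3 kcal/mol off its electronic barrier and expect to be within 0.5 kcal/mol, as for at least four in five counted steps. Here: 46.2 kcal/mol with the median correction, 45.8 kcal/mol by the calculation: 0.4 kcal/mol apart, inside the margin.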